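The bonds to be made and changed carry their atom labels in the reaction as drawn: `COC(=O)O[C:8](=[CH2:9])[CH-:1][N+:5](C)=[CH2:3]>>COC(=O)O[C:8]1=[CH:1][N:5](C)[CH2:3][CH2:9]1`. The step drawn here, read from left to right, is a 1,5-electrocyclisation of a C-vinyl azomethine ylide. C3-C9 is the one new bond, and it joins the two methylene ends of the open chain. C1-C8 rises to a double bond, N5-C3 drops to a single bond, and C8-C9 drops to a single bond. No bond breaks as drawn: these three are changes of order. Read along the chain of the reactant, the reacting atoms run C9, C8, C1, N5, C3. C9 is a terminal methylene carbon, doubly bonded to C8. C8 carries no hydrogen; besides C9 and C1 it bears the oxygen of a methyl carbonate group. C1 carries one hydrogen and the formal negative charge, and it is singly bonded to N5. N5 carries the formal positive charge and a methyl group, and it is doubly bonded to C3, the other terminal methylene carbon. The methyl carbonate group and the methyl group on N5 take no part in the bond changes as drawn. The product is a neutral five-membered ring made up of C8, C1, N5, C3 and C9, and both formal charges of the reactant are gone from it. Its one carbon-carbon double bond lies in the ring, with the methyl carbonate group on C8 and the ring nitrogen N5 on C1, and N5 is now a neutral tertiary amine nitrogen. Electronic energies in the gas phase, barriers from the reactant at its lowest located minimum; both levels on geometries from B3LYP-D3(BJ)/def2-SVP. From B3LYP-D3(BJ)/def2-SVP to ωB97M-V/def2-TZVP this step's barrier goes from 10.7 kcal/mol to 9.0 kcal/mol: by -1.7 kcal/mol. For that change the class's median is -1.6 kcal/mol over 93 steps computed alike; eight of ten lie between -1.9 kcal/mol and -0.6 kcal/mol; this step lies inside that span. A next step of this class computed alike: its barrier at B3LYP-D3(BJ)/def2-SVP plus the class's median, give or take 1.0 kcal/mol, is what to expect at ωB97M-V/def2-TZVP: it held in eight of ten or more of these steps. On this step itself 10.7 kcal/mol with the median added gives 9.1 kcal/mol, 0.1 kcal/mol from the 9.0 kcal/mol at ωB97M-V/def2-TZVP: within that allowance; with nothing added the two barriers lie 1.7 kcal/mol apart; this step is itself among the 93 steps counted.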